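How high is the barrier for `CC(C)C[C:5]#[C:3][CH2:7][S:6][CH:4]=[CH2:9]>>CC(C)C[C:5]([CH2:9][CH:4]=[S:6])=[C:3]=[CH2:7]`, and what does its transition state look like?

On first sight of these structures the forecaster thought of a concerted shift of six electrons through a six-membered cyclic transition state. Let us take the drawing slowly before following that thought any further. On the left, S6 carries two carbons: C4 of the vinyl group, whose terminal carbon is C9, and the propargylic carbon C7, which is joined to the alkyne carbon C3. The other alkyne carbon, C5, carries the isobutyl group. On the right, C9 is bonded to C5, S6 is doubly bonded to C4, and C3 is doubly bonded to both C5 and C7. Now follow the chain C9, C4, S6, C7, C3, C5 with your finger. Those six atoms are the reacting atoms, and the new bond joins the two ends of the chain. So C9-C5 forms and S6-C7 breaks. Along the way, C4-S6 rises to a double bond, C7-C3 rises to a double bond, C9-C4 drops to a single bond, and C3-C5 goes from triple to double.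

As drawn, from left to right, this step is a propargyl Claisen-type [3,3]-sigmatropic rearrangement to an allene.

Now back to the forecaster, who had only this drawing to work from. The forecaster reasoned that the long, weak bond from sulfur to C7 should be easy to break. The weak pi bond of the thioaldehyde should make the step less exothermic than its oxygen counterpart. The forecaster concluded that the barrier should lie in the usual range for propargyl sigmatropic shifts. For the geometry, the forecaster pictured the forming carbon-carbon bond at a length scaled up from its final value. The breaking sulfur-carbon bond should be clearly stretched beyond a normal single bond. The forecaster reasoned that a moderately exothermic step with both bonds partly changed should have a central transition state.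

With those thoughts in hand, we can turn to the calculation, one question at a time. The path has a single stage.

Take the new bond to begin with. The optimised structures have C9-C5 at 1.52 Å at the product end of the path and C9-C5 at 2.10 Å at the transition state. The forecast of 2.20 Å for C9-C5 turned out 0.10 Å too long, which counts as a hit.

Next comes the bond that is lost. Here the computed geometries show S6-C7 at 1.85 Å at the reactant end of the path and S6-C7 at 2.32 Å at the transition state. The forecast of 2.45 Å for S6-C7 turned out 0.13 Å too long, which counts as a hit.

Now for your first question, the height of the climb. Here the level is ωB97M-V/def2-TZVP//B3LYP-D3(BJ)/def2-SVP in the gas phase, energies are told in free energy (low modes after Grimme, 1 M) and a barrier is measured from the reactant at its lowest located minimum, save where something else is named. On the geometries optimised at B3LYP-D3(BJ)/def2-SVP, the saddle point's and those of the minima on both sides, the barrier in free energy (low modes after Grimme, 1 M) above the reactant at its lowest located minimum in the gas phase comes to 22.6 kcal/mol at B3LYP-D3(BJ)/def2-SVP, 20.2 kcal/mol at B3LYP-D3(BJ)/6-31G(d), 26.6 kcal/mol at M06-2X/6-311+G(d,p), 28.0 kcal/mol at ωB97X-D/6-311+G(d,p) and 28.8 kcal/mol at ωB97M-V/def2-TZVP. The blind forecast of 30.0 kcal/mol for the barrier in free energy (low modes after Grimme, 1 M) above the reactant at its lowest located minimum at ωB97M-V/def2-TZVP//B3LYP-D3(BJ)/def2-SVP in the gas phase turned out 1.2 kcal/mol too high, which counts as a hit.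

Across the step as a whole, the calculation arrives at a reaction energy that comes to -2.3 kcal/mol between the reactant and the product, each at its lowest located minimum, in free energy (low modes after Grimme, 1 M) at ωB97M-V/def2-TZVP//B3LYP-D3(BJ)/def2-SVP in the gas phase.

Does a continuum medium move the climb? Going from the gas phase to the SMD (solvation model based on density) continuum model of acetonitrile at B3LYP-D3(BJ)/def2-SVP, in electronic energy, moves the barrier, counted from the reactant at its lowest located minimum, by 0.2 kcal/mol: the two values count as about the same. Going from the gas phase to the SMD (solvation model based on density) continuum model of toluene at B3LYP-D3(BJ)/def2-SVP, in electronic energy, moves the barrier, counted from the reactant at its lowest located minimum, by 0.1 kcal/mol: the two values count as about the same.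

That leaves your second question, the look of the transition state. The bond orders are of Wiberg's kind, in the IAO basis and the charges are IAO charges, at B3LYP-D3(BJ)/def2-SVP. The two bonds we have been following show a C9-C5 bond order of 0.40 at the transition state and an S6-C7 bond order of 0.47. Around the ring, the calculation has a C4-S6 bond order of 1.41, a C7-C3 bond order of 1.47 and a C9-C4 bond order of 1.50. The former triple bond stands at a C3-C5 bond order of 2.30.

The charges are worth reading in pairs, one atom at a time. Sulfur appears as S6 with a charge of 0.16 e at the reactant end of the path and as S6 with a charge of -0.02 e at the transition state. The terminal vinyl carbon appears as C9 with a charge of -0.31 e at the reactant end of the path and as C9 with a charge of -0.24 e at the transition state.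

Finally, we can ask how much of each change has been made at the top of the climb. C9-C5 has made 40% of its change in bond order, and S6-C7 has made 52% of its change in bond order. On average the two forming and breaking bonds stand at 46% of their change in bond order. The blind forecast that the transition state would be central holds: the transition state is central.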